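In `C[C:2]1=[C:9](c2ncco2)[CH2:4][N:3]=[N:7][CH2:6]1>>C[C:2]([C:9](c1ncco1)=[CH2:4])=[CH2:6].[N:3]#[N:7]`, the bonds that have to be broken are C4-N3 and C6-N7, and no bond has to be made between atoms that are unbonded in the reactant. The step drawn here, read from left to right, is a retro-Diels-Alder loss of dinitrogen from a 3,6-dihydropyridazine to a diene. The reactant `C[C:2]1=[C:9](c2ncco2)[CH2:4][N:3]=[N:7][CH2:6]1` holds a ring of six atoms, running C2, C9, C4, N3, N7, C6 and back to C2. This ring contains two double bonds: C9-C2 joins two carbons and N7-N3 joins the two nitrogens. C4 and C6 are methylene carbons, each carrying two hydrogens and each bonded to one of the ring nitrogens. N3 and N7 carry neither a hydrogen nor a substituent. C2 bears a methyl group. C9 bears an oxazolyl group, a five-membered ring of one oxygen, one nitrogen and three carbons, attached through the carbon that lies between its oxygen and its nitrogen. Neither the methyl group nor this five-membered ring takes part in the bond changes as drawn. Cleavage of C4-N3 and C6-N7 opens the six-membered ring and releases the two nitrogens as `[N:3]#[N:7]`, with a triple bond at N7-N3. In the open-chain diene `[CH2:6]=[C:2](C)[C:9](=[CH2:4])c1ncco1`, C4-C9 rises to a double bond, C2-C6 rises to a double bond, and C9-C2 drops to a single bond. C4 and C6 are now terminal methylene carbons, while C2 keeps its methyl group and C9 its oxazolyl group. The geometries come from B3LYP-D3(BJ)/def2-SVP; the barriers, electronic energies in the gas phase, count from the reactant at its lowest located minimum. At B3LYP-D3(BJ)/def2-SVP this step's barrier is 11.8 kcal/mol, at B3LYP-D3(BJ)/def2-TZVP 10.0 kcal/mol: a move by -1.8 kcal/mol. In its class, 326 steps computed alike, the same change comes to -1.7 kcal/mol in the median and to between -2.0 kcal/mol and -1.2 kcal/mol in eight of ten: this step lies inside that span. The barrier at B3LYP-D3(BJ)/def2-SVP with the class's median added came within 0.5 kcal/mol of the barrier at B3LYP-D3(BJ)/def2-TZVP in eight of ten or more of these steps: allow for as much on a next step of the class. On this step itself 11.8 kcal/mol with the median added gives 10.1 kcal/mol, 0.1 kcal/mol from the 10.0 kcal/mol at B3LYP-D3(BJ)/def2-TZVP: within that allowance.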